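The structures as drawn are these: `C=C[O-:4].c1coc(/[CH:3]=[CH:7]/[CH:2]=[O:6])c1>>C=C[O:4][C@H:3](c1ccco1)/[CH:7]=[CH:2]/[O-:6]`. On the left, the negative charge of one partner stands on O4, which is bonded to a vinyl group. In the other partner, C3 carries the furan ring and one hydrogen, and a double bond joins it to C7. C7 carries one hydrogen and is joined to the aldehyde carbon C2, which bears O6. On the right, O4-C3 forms, C3-C7 drops to a single bond, C7-C2 rises to a double bond and C2-O6 drops to a single bond. The negative charge now stands on O6, and C3 has become a stereocentre.

The step drawn here, read from left to right, is a conjugate addition to an unsaturated carbonyl compound.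

The forecaster reasoned that O4 would be a moderate nucleophile, less reactive than the carbon end. It expected C3 to be less electrophilic than in a plain unsaturated aldehyde, with the furan ring donating to it. The forecaster judged that the aldehyde acceptor should offset this, and it thought the solvent continuum would keep the charge solvated on both sides. For the reaction energy, the forecaster reasoned that the ledger would be close to balanced, with one aldehyde enolate consumed and another produced. It expected the new carbon-oxygen bond to outweigh the lost pi bond in electronic energy, and it thought the lost furan conjugation would keep the gain in check.

For the energies that follow, the level is ωB97M-V/def2-TZVP//B3LYP-D3(BJ)/ma-def2-SVP (with p functions on hydrogen) in a conductor-like polarizable continuum model of dimethyl sulfoxide and the energies are given in electronic energy, unless something else is named; a barrier is counted from the separated molecules; the geometries were optimised in that medium too. The calculation finds a 3.9 kcal/mol barrier in electronic energy above the separated molecules at ωB97M-V/def2-TZVP//B3LYP-D3(BJ)/ma-def2-SVP (with p functions on hydrogen) in a conductor-like polarizable continuum model of dimethyl sulfoxide for the attack of O4 on C3. The blind forecast of 11.0 kcal/mol for the barrier in electronic energy above the separated molecules at ωB97M-V/def2-TZVP//B3LYP-D3(BJ)/ma-def2-SVP (with p functions on hydrogen) in a conductor-like polarizable continuum model of dimethyl sulfoxide lies 7.1 kcal/mol over the calculated value.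

This is one saddle point, and its height can be quoted in several kinds of energy. Zero-point energy is the vibrational energy that a molecule keeps even in its lowest vibrational state. The step then shows a 5.2 kcal/mol barrier in electronic energy with zero-point energy above the separated molecules at ωB97M-V/def2-TZVP//B3LYP-D3(BJ)/ma-def2-SVP (with p functions on hydrogen) in a conductor-like polarizable continuum model of dimethyl sulfoxide. Enthalpy comes next, with a 4.8 kcal/mol barrier in enthalpy above the separated molecules at ωB97M-V/def2-TZVP//B3LYP-D3(BJ)/ma-def2-SVP (with p functions on hydrogen) in a conductor-like polarizable continuum model of dimethyl sulfoxide. Free energy enters with a 16.1 kcal/mol barrier in free energy (harmonic, 1 atm) above the separated molecules at ωB97M-V/def2-TZVP//B3LYP-D3(BJ)/ma-def2-SVP (with p functions on hydrogen) in a conductor-like polarizable continuum model of dimethyl sulfoxide. A separate treatment of the low modes leaves a 17.2 kcal/mol barrier in free energy (low modes after Grimme, 1 atm) above the separated molecules at ωB97M-V/def2-TZVP//B3LYP-D3(BJ)/ma-def2-SVP (with p functions on hydrogen) in a conductor-like polarizable continuum model of dimethyl sulfoxide. A change of standard state then yields a 15.3 kcal/mol barrier in free energy (low modes after Grimme, 1 M) above the separated molecules at ωB97M-V/def2-TZVP//B3LYP-D3(BJ)/ma-def2-SVP (with p functions on hydrogen) in a conductor-like polarizable continuum model of dimethyl sulfoxide. The harmonic counterpart in that standard state is a 14.2 kcal/mol barrier in free energy (harmonic, 1 M) above the separated molecules at ωB97M-V/def2-TZVP//B3LYP-D3(BJ)/ma-def2-SVP (with p functions on hydrogen) in a conductor-like polarizable continuum model of dimethyl sulfoxide.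

Each of these heights starts from the separated molecules. The two partners also form a complex at the reactant end of the path, and that minimum is a starting point of its own. Counted from it, the saddle point stands at a 5.7 kcal/mol barrier in electronic energy above the complex of the two partners at ωB97M-V/def2-TZVP//B3LYP-D3(BJ)/ma-def2-SVP (with p functions on hydrogen) in a conductor-like polarizable continuum model of dimethyl sulfoxide. The same complex as zero gives a 9.1 kcal/mol barrier in free energy (low modes after Grimme, 1 M) above the complex of the two partners at ωB97M-V/def2-TZVP//B3LYP-D3(BJ)/ma-def2-SVP (with p functions on hydrogen) in a conductor-like polarizable continuum model of dimethyl sulfoxide. As for the distance between the two zeros, counted from the complex of the two partners the barrier in electronic energy at B3LYP-D3(BJ)/ma-def2-SVP (with p functions on hydrogen) in a conductor-like polarizable continuum model of dimethyl sulfoxide is 1.4 kcal/mol higher than counted from the separated molecules. Keep basis-set superposition in mind: with a double-zeta basis, partners that sit close use each other's basis functions, so the complex and the saddle point both come out a few kcal/mol too low relative to the separated molecules.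

The step leads to the product `C=C[O:4][C@@H:3](/[CH:7]=[CH:2]/[O-:6])c1ccco1`, with its charge on O6. The path has a 5.9 kcal/mol reaction energy in electronic energy between the minima at the two ends of the path at B3LYP-D3(BJ)/ma-def2-SVP (with p functions on hydrogen) in a conductor-like polarizable continuum model of dimethyl sulfoxide. The same path has a 0.4 kcal/mol reaction energy in electronic energy between the minima at the two ends of the path at ωB97M-V/def2-TZVP//B3LYP-D3(BJ)/ma-def2-SVP (with p functions on hydrogen) in a conductor-like polarizable continuum model of dimethyl sulfoxide. The step has a -1.4 kcal/mol reaction energy in electronic energy between the separate, relaxed molecules of the two sides at ωB97M-V/def2-TZVP//B3LYP-D3(BJ)/ma-def2-SVP (with p functions on hydrogen) in a conductor-like polarizable continuum model of dimethyl sulfoxide. The blind forecast of -6.0 kcal/mol for the reaction energy in electronic energy between the separate, relaxed molecules of the two sides at ωB97M-V/def2-TZVP//B3LYP-D3(BJ)/ma-def2-SVP (with p functions on hydrogen) in a conductor-like polarizable continuum model of dimethyl sulfoxide lies 4.6 kcal/mol under the calculated value.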